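Two dienes, one quinone. The dienes are `[CH2:7]=[CH:5][C:1](=[CH2:2])OC` and `[CH2:7]=[CH:5][C:1](=[CH2:2])Cl`, and they differ only in the group on C1: methoxy in one, chloro in the other. The quinone in both is `O=C1C=CC(=O)[C:9](Br)=[CH:3]1`, with bromine on C9 and hydrogen on C3, and each of these carbons sits next to a carbonyl carbon. Two bonds form, C2-C3 and C7-C9. In the same step C5-C1 rises to a double bond, while C1-C2, C7-C5 and C9-C3 each drop to a single bond. C1 takes on no new neighbour. It stands next to C2, one end of the diene, and two bonds away from C7, the other end.

The forecaster reasoned that two carbonyl groups and the bromine would make the quinone strongly electron-poor, so the rate would turn on how well the diene donates. A methoxy group on C1 should feed electrons toward C2. Chlorine should pull electrons away and give back only a few. The forecaster expected the methoxy member to have the lower barrier, and it guessed a figure for the gap between the two.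

Barriers are counted from the separated molecules; unless something else is named they are given in electronic energy, in the gas phase, at ωB97M-V/def2-TZVP//B3LYP-D3(BJ)/def2-SVP. The order of the two barriers: the blind forecast that the methoxy member would have the lower barrier holds: the barrier in electronic energy above the separated molecules at ωB97M-V/def2-TZVP//B3LYP-D3(BJ)/def2-SVP in the gas phase for the chloro member, 14.3 kcal/mol, is higher than that for the methoxy member, 12.8 kcal/mol. The blind forecast of 4.0 kcal/mol for the gap by which the methoxy member would lie below the other, both barriers taken in electronic energy above the separated molecules at ωB97M-V/def2-TZVP//B3LYP-D3(BJ)/def2-SVP in the gas phase, came out 2.5 kcal/mol too large. In the calculation, the barrier in electronic energy above the separated molecules at ωB97M-V/def2-TZVP//B3LYP-D3(BJ)/def2-SVP in the gas phase of the chloro member lies 1.5 kcal/mol above that of the methoxy member.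

Now the two transition states, one bond at a time. At each, the reacting atoms form a ring of six atoms, in the endo shape. By bond order is meant the Wiberg bond order in the IAO basis, at B3LYP-D3(BJ)/def2-SVP. C2 is the neighbour of the changed group. The bond to read now is C2-C3, the one that starts at that neighbour. Here C2-C3 at the transition state of the chloro member, 2.08 Å, is longer than that bond at the transition state of the methoxy member, 1.95 Å. The other new bond runs from C7, at the other end of the diene, to C9, the carbon with the bromine. C7-C9 at the transition state of the methoxy member, 2.68 Å, is longer than that bond at the transition state of the chloro member, 2.41 Å.

Within the methoxy member, C2-C3 at the transition state of the methoxy member, 1.95 Å, is shorter than C7-C9, 2.68 Å, and at the transition state of the methoxy member, C7-C9 is less advanced than C2-C3. Within the chloro member, C2-C3 at the transition state of the chloro member, 2.08 Å, is shorter than C7-C9, 2.41 Å, and at the transition state of the chloro member, C7-C9 is less advanced than C2-C3.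

How much of the bonding has been done overall? The mean share of their change in bond order that the two forming bonds have made at the transition state of the methoxy member, 34%, and that at the transition state of the chloro member, 36%, are about the same. How evenly do the two new bonds share the work? The synchronicity at the transition state of the methoxy member, 0.46, is smaller than that at the transition state of the chloro member, 0.73. Where on the path do the two saddle points stand? The transition state is early in both members.

And where does the step end? Each product carries the bromine on C9 and a hydrogen on C3, at the ring fusion, with its group still on C1. The reaction energy in electronic energy between the separate, relaxed molecules of the two sides at ωB97M-V/def2-TZVP//B3LYP-D3(BJ)/def2-SVP in the gas phase for the methoxy member, -46.9 kcal/mol, and that for the chloro member, -47.0 kcal/mol, are about the same.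

Does the C7-C9 distance at the transition state go along with the barrier here?

In this pair the lower barrier in electronic energy above the separated molecules at ωB97M-V/def2-TZVP//B3LYP-D3(BJ)/def2-SVP in the gas phase goes with the longer C7-C9 distance at the transition state.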